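Question: for the transfer of two hydrogen atoms from `[NH2:9]/[CH:8]=N\N` to `C[CH:4]=[O:3]`, what would one predict from the structures alone, and what does the calculation give?

The forecaster pictured a hydride-type hydrogen, H8, going from carbon to carbon while a proton, H9, would go from nitrogen to oxygen. To name the molecules: partner A is `[NH2:9]/[CH:8]=N\N`, which bears H9, C8, H8 and N9, and partner B is `C[CH:4]=[O:3]`, which bears O3 and C4. As drawn, C4-H8 forms and O3-H9 forms, while H8-C8 breaks and H9-N9 breaks. The six atoms C8, H8, C4, O3, H9 and N9 make up the ring of the transition state. The products are `CCO` and `N=C=NN`.

The forecaster reasoned that the two nitrogen substituents on C8 push electron density toward H8 and make it a reasonably good hydride. It reasoned further that the lone pair freed on N9 would feed the new double bond to C8, so that the two transfers should reinforce each other. The forecaster judged that turning the conjugated nitrogen-carbon-nitrogen unit into a cumulene would cost more than the reduction of the aldehyde returns. The forecaster inferred from this that the transition state should lie on the product side. For the barrier, the forecaster argued that two bonds must break while two form, and that the unfavourable energy balance would come on top. For the geometry, it expected the new carbon-hydrogen bond to be already well formed at the saddle point. The forecaster thought that the proton transfer to oxygen would run a little in front of the hydride transfer, and it guessed the oxygen-hydrogen distance accordingly.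

Now the calculation, beginning with the geometry. The two bonds to be broken start with H8-C8 measuring 1.10 Å at the reactant end of the path and H9-N9 measuring 1.02 Å. The calculated saddle point has C4-H8 at 1.31 Å and O3-H9 at 1.15 Å and H8-C8 at 1.36 Å and H9-N9 at 1.34 Å at the transition state. At the end of the path the calculation gives C4-H8 measuring 1.11 Å at the product end of the path and O3-H9 measuring 0.97 Å.

How far has each bond changed at the saddle point? A convention is needed here: by bond order is meant the Wiberg bond order in the IAO basis, by charge the IAO charge, at B3LYP-D3(BJ)/def2-SVP. For the forming pair, the bond order of C4-H8 at the transition state, 0.51, and that of O3-H9, 0.49, are about the same. For the breaking pair, the bond order of H8-C8 at the transition state, 0.41, and that of H9-N9, 0.39, are about the same. Over the whole ring, the four forming and breaking bonds have made 57% of their change in bond order on average at the transition state, and along the path the bonds change in one stage. As for the flow of charge between the molecules, the calculation finds that partner A has given up 0.22 e of charge at the transition state.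

How high is the barrier? The convention for energies: barriers are counted from the separated molecules; unless something else is named they are given in electronic energy, in the gas phase, at ωB97M-V/def2-TZVP//B3LYP-D3(BJ)/def2-SVP. The calculation gives a 53.4 kcal/mol barrier in electronic energy above the separated molecules at ωB97M-V/def2-TZVP//B3LYP-D3(BJ)/def2-SVP in the gas phase. For the balance of the step it gives a reaction energy of 19.9 kcal/mol in electronic energy between the separate, relaxed molecules of the two sides at ωB97M-V/def2-TZVP//B3LYP-D3(BJ)/def2-SVP in the gas phase. Where the cost of reaching the saddle point arises is answered by a decomposition at the level of the geometry: the 71.1 kcal/mol of electronic energy to distort partner A, the 18.8 kcal/mol of electronic energy to distort partner B and the electronic interaction energy of -45.9 kcal/mol between them add up to the barrier of 44.0 kcal/mol in electronic energy above the separated molecules at B3LYP-D3(BJ)/def2-SVP in the gas phase.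

The verdicts, guess by guess. On the height of the barrier: the blind forecast of 34.0 kcal/mol for the barrier in electronic energy above the separated molecules at ωB97M-V/def2-TZVP//B3LYP-D3(BJ)/def2-SVP in the gas phase came out 19.4 kcal/mol too low. On the place of the saddle point along the path: the blind forecast that the transition state would be late does not hold: the saddle point is central. On the new bond to carbon: the blind forecast of 1.38 Å for C4-H8 at the transition state came out 0.07 Å too long, which counts as a hit. On the new bond to oxygen: the forecast of 1.30 Å for O3-H9 came out 0.15 Å too long, which counts as a hit.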